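I start with the atoms that flank the axis of `n1(C)n(-c2ccccc2)[c:8]([c:6](-[n:2]2[c:3](=[O:7])c(c(C)c[c:9]2[CH3:1])C#N)[c:5]1[CH3:10])=[O:4]` (case A), where a six-membered ring is bonded through its nitrogen N2 to C6 of a five-membered ring. Around N2-C6 of case A, C5 bears a methyl group, C8 bears a carbonyl oxygen, C9 bears a methyl group and C3 bears a carbonyl oxygen. Next I turn to `[CH3:12][c:17]1ccc[c:13](C)[c:11]1-[c:16]1[c:15](NC(OCc2c(Cl)cccc2F)=O)co[n:14]1` (case B), where a benzene ring is bonded through C11 to C16 of a five-membered ring that holds an oxygen and a nitrogen side by side. Of the four atoms beside the axis of case B, C15 bears a nitrogen substituent, N14 is bare, C17 bears a methyl group and C13 bears a methyl group. I see one shared frame: in both drawings a single bond joins a six-membered ring to a five-membered ring. I see one difference at the axis itself: case A has a nitrogen at one end, while case B has carbon at both ends. In each the step is a biaryl-type turn through the plane. I picture one ring swinging about the axis while the other stays still. I need numbers for that swing, and they all come from one place. Behind both energies and geometries stands OrbMol v2, a neural network potential. I take case A first and track the angle between the rings. The angle between the two ring planes of case A is about 65° in the first minimum, 6° at the saddle and about 60° in the second minimum. Which atoms meet on the way through? At the saddle point C9 of case A faces C8 and C3 faces C5. The dihedral angle C9-N2-C6-C5 of case A is -174° at the transition state. I check each edge in turn. On the edge where C9 of case A faces C8, the closest contact at the saddle point is H1···O4 at 2.25 Å. Where C3 of case A passes C5, O7···H10 closes to 2.35 Å at the saddle. Now I check the axis and its neighbouring angle. In the first minimum N2-C6 of case A is 1.42 Å, at the saddle point 1.43 Å, in the second minimum 1.42 Å. The angle C3-N2-C6 of case A is 116° in the first minimum, 118° at the saddle point and 116° in the second minimum. I come to the cost of the swing. The zero is the starting form, with gas-phase electronic energy. For this turn I read a 28.4 kcal/mol barrier for case A. A single starting conformer stands behind each barrier. Counted from the start, the final form of case A is 1.2 kcal/mol higher, and that leaves a return barrier of case A of 27.2 kcal/mol. I run the same steps on case B. The twist about C11-C16 of case B goes from about 70° in the first minimum to 1° at the saddle point and to about 70° in the second minimum. Going through the plane brings C17 of case B past N14 and C13 past C15. At the saddle point, where C17 of case B meets N14, H12···N14 is down to 2.39 Å. The energies give an 18.7 kcal/mol barrier for case B. The end minus the start of case B comes to 0.0 kcal/mol, and the two count as level. The potential mimics ωB97M-V in def2-TZVPD. I set the two barriers side by side. Case B passes over a barrier 9.7 kcal/mol lower than that of case A. I look away from the axis before I stop. Case A carries a cyano group and a ring methyl on its six-membered ring, plus a methyl and a phenyl on the adjacent nitrogens of its five-membered ring. Case B carries a carbamate on its five-membered ring, and that chain ends in a benzyl ring bearing fluorine and chlorine. These molecules differ in more than the groups next to the axis. I finish by counting the routes over the top. One saddle point was located for each molecule, and more may exist.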